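Which bonds have to be made and broken in `N#CC/[CH:1]=[CH:8]\[O:4][CH2:2][CH:7]=[CH2:9]>>N#CC[C@@H:1]([CH2:9][CH:7]=[CH2:2])[CH:8]=[O:4]`? C1-C9 forms and O4-C2 breaks. That is one bond made and one bond broken, and no atom enters or leaves: the product is an isomer of the reactant.

Where do these two bonds lie in the reactant? Walk along the chain from C1: C1 is doubly bonded to C8, C8 is singly bonded to O4, O4 to C2 and C2 to C7, and C7 is doubly bonded to C9. The chain therefore holds six atoms, with a vinyl ether part on one side of the oxygen and an allyl group on the other. C1 and C9 are its two termini, and O4-C2 is its middle link.

What becomes of the other bonds along that chain? C1-C8 drops to a single bond and C8-O4 rises to a double bond, which turns the oxygen side into an aldehyde group. C7-C9 drops to a single bond and C2-C7 rises to a double bond. The allyl group is thus attached through C9 in the product, and C2 is its methylene end.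

What stays untouched? The cyanomethyl group sits on C1 on both sides of the reaction, and no bond of the cyano group changes. In the reactant, this group and O4 stand on the same side of the double bond between C1 and C8. In the product, C1 bears a hydrogen, the cyanomethyl group, the aldehyde group and the allyl group, so it is a stereocentre. Neither structure carries a formal charge.

What shape do the reacting atoms take at the saddle point? There, C1, C8, O4, C2, C7 and C9 form a ring of six atoms, and the ring is a chair. Reactant and product are both open-chain molecules as drawn.

How high is the barrier to this reorganisation?

Each number in a solvent rests on single points at the gas-phase geometries, in electronic energy at B3LYP-D3(BJ)/def2-SVP, and is set against the gas phase; the barrier is counted from the minimum at the reactant end of the path; up to 0.5 kcal/mol counts as about the same.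

The calculation finds a barrier of 25.0 kcal/mol in the gas phase.

Acetonitrile lowers the barrier by 0.6 kcal/mol in the conductor-like model and lowers it by 0.3 kcal/mol in SMD: the second counts as about the same as in the gas phase.

Toluene lowers the barrier by 0.4 kcal/mol in the conductor-like model and lowers it by 0.2 kcal/mol in SMD: both count as about the same as in the gas phase.

Between the two solvents in the conductor-like model the barrier differs by 0.2 kcal/mol, which counts as about the same.

By charge is meant the IAO charge.

The labelled atoms are, as drawn, C1, C8, O4, C2, C7 and C9, and the bonds that change at them are C1-C9, O4-C2, C8-O4, C2-C7, C1-C8 and C7-C9.

Signs aside, the labelled atoms bear 0.15 e more charge at the transition state than at the reactant end of the path.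

In every 100 of the 2,962 steps computed alike whose labelled atoms bear over 0.10 e more charge, signs aside, at the transition state, acetonitrile in the conductor-like model lowers the barrier in 71, raises it in 9 and leaves it about the same in 20: this step belongs to the 71 with the lower barrier; in SMD acetonitrile leaves this step's barrier about the same.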